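Both paths start from one molecule, `C=CCOc1ccc(-c2c(F)c(F)c(F)c(F)c2F)cc1`, with its atoms labelled as in `Fc1c(F)c(F)c(-[c:8]2[cH:6][cH:2][c:7]([O:11][CH2:12][CH:1]=[CH2:13])[cH:9][cH:10]2)c(F)c1F`. A six-membered carbon ring carries the pentafluorophenyl group on C8 and, opposite it, O11 on C7. From O11 runs a three-carbon chain, C12, then C1, then C13, and it ends in a double bond between C1 and C13. C2 is the ring carbon next to C7, and C6 stands between C2 and C8.

Which bonds change? The list is common to both paths. C2-C13 forms and O11-C12 breaks. C7-O11 rises to a double bond, and so do C12-C1 and C6-C8. C1-C13, C2-C7 and C2-C6 each drop to a single bond. In the product the chain is bonded to C2 through C13, and C7 is a carbonyl carbon.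

Where, then, do the paths part? In the name of the transition state. In each, six atoms form a ring at the transition state, and a bond that changes lies outside it. One path goes through a boat, the other through a chair. The boat path ends at `[CH2:12]=[CH:1][CH2:13][C@H:2]1[CH:6]=[C:8](c2c(F)c(F)c(F)c(F)c2F)C=C[C:7]1=[O:11]`, the chair path at `[CH2:12]=[CH:1][CH2:13][C@@H:2]1[CH:6]=[C:8](c2c(F)c(F)c(F)c(F)c2F)[CH:10]=[CH:9][C:7]1=[O:11]`, and the two are drawn with opposite configuration at C2. These are mirror images, and the hand drawn is arbitrary: each path gives both enantiomers. How far have the breaking and the forming bond come on each path? How high is each transition state above the shared reactant? And what tells the two apart?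

Start with the boat. The two bonds to watch are O11-C12 and C2-C13, and their progress is read from bond orders: by bond order is meant the Wiberg bond order in the IAO basis, by charge the IAO charge, at B3LYP-D3(BJ)/def2-SVP. O11-C12 is further along than C2-C13 at the boat transition state. The height of this saddle point needs a common zero: barriers are counted from the reactant at its lowest located minimum; unless something else is named they are given in electronic energy, in the gas phase, at ωB97M-V/def2-TZVP//B3LYP-D3(BJ)/def2-SVP. For the boat, the calculation comes to a barrier on the boat path of 37.9 kcal/mol in electronic energy above the reactant at its lowest located minimum at B3LYP-D3(BJ)/def2-SVP in the gas phase.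

The chair path starts from the same reactant, with the same two bonds to watch. O11-C12 is further along than C2-C13 at the chair transition state. The optimised chair structure shows a barrier on the chair path of 35.1 kcal/mol in electronic energy above the reactant at its lowest located minimum at B3LYP-D3(BJ)/def2-SVP in the gas phase.

With both transition states reached, what separates their barriers under the convention set out above? Going from the chair path to the boat path raises the barrier in electronic energy above the reactant at its lowest located minimum at ωB97M-V/def2-TZVP//B3LYP-D3(BJ)/def2-SVP in the gas phase by 4.0 kcal/mol, from 41.0 kcal/mol to 45.0 kcal/mol. On these numbers, the chair path is favoured over the boat path, of the paths computed.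

Where along the reaction do the two transition states stand? In the calculation, the transition state is central in both paths.

Does the progress of the two bonds, or the charge on the reacting atoms, tell them apart? The two paths are about the same in the share of its change in bond order that C2-C13 has made, the share of its change in bond order that O11-C12 has made, the charge on C2, the charge on O11, the charge on C12 and the charge on C13, all at the transition state.

And the product side? The reaction energy in electronic energy between the separate, relaxed molecules of the two sides at ωB97M-V/def2-TZVP//B3LYP-D3(BJ)/def2-SVP in the gas phase on the chair path, 10.2 kcal/mol, and that on the boat path, 10.2 kcal/mol, are about the same.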